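At the reactant end of the path stand two separate molecules, and the whole step, with labels on the reacting atoms, is drawn as `CC(C)/[CH:4]=[S+:7]/[O-:6].C/[CH:3]=[CH:8]/c1ccco1>>CC(C)[C@@H:4]1[S:7][O:6][C@@H:3](C)[C@@H:8]1c1ccco1`. In the left-hand molecule C4 carries an isopropyl group and one hydrogen and is drawn doubly bonded to S7, which bears a positive formal charge; O6, singly bonded to S7, bears a negative one. In the right-hand molecule a double bond joins C3, which carries a methyl group, to C8, which carries the furan ring.

Four atoms are the ones to watch: C4 and O6 in the first molecule, C3 and C8 in the second. As drawn, two bonds form, C4-C8 and O6-C3. C4-S7 drops to a single bond, and so does C8-C3. S7-O6 is drawn single on both sides. The drawn product holds a ring of five atoms, running C4, S7, O6, C3, C8, with the isopropyl group on C4, the methyl group on C3 and the furan ring on C8. Neither S7 nor O6 carries a formal charge there.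

As drawn, from left to right, this step is a 1,3-dipolar cycloaddition of a sulfine (a thiocarbonyl oxide) to an alkene.

The path followed here is the exo path, with the methyl group as the reference group. Two things stay open: where along the path the transition state lies, and what barrier the step has. The energies to come keep to one convention: unless something else is named, an energy here is an electronic energy at B3LYP-D3(BJ)/def2-SVP in the gas phase, and a barrier is counted from the complex of the two partners. The bond orders are of Wiberg's kind, in the IAO basis.

Where does the transition state lie? The transition state comes at 47% of the stretch of the path in which the bonds change. The bonds to look at there are C4-C8 and O6-C3: at 47% of the stretch of the path in which the bonds change the electronic energy at B3LYP-D3(BJ)/def2-SVP in the gas phase is 14.3 kcal/mol above the complex of the two partners, with C4-C8 at 2.29 Å (bond order 0.34), O6-C3 at 2.03 Å (0.38). Judged by how far the bond changes have come, the transition state is early.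

How high is the barrier of the step? The calculation arrives at a barrier in electronic energy above the complex of the two partners at B3LYP-D3(BJ)/def2-SVP in the gas phase that comes to 14.3 kcal/mol. Beside it stands a barrier in electronic energy above the complex of the two partners at ωB97M-V/def2-TZVP//B3LYP-D3(BJ)/def2-SVP in the gas phase that comes to 21.7 kcal/mol. The path has a single stage.

The next point to look at again concerns C4-C8 and O6-C3: at 75% of the stretch of the path in which the bonds change the electronic energy at B3LYP-D3(BJ)/def2-SVP in the gas phase is 2.3 kcal/mol above the complex of the two partners, with C4-C8 at 2.00 Å (bond order 0.70), O6-C3 at 1.72 Å (0.75). At 75% of that stretch the path is not yet at its end: the energy there lies 31.0 kcal/mol above the minimum at the product end of the path. The step as a whole has a reaction energy in electronic energy between the minima at the two ends of the path at B3LYP-D3(BJ)/def2-SVP in the gas phase that comes to -28.7 kcal/mol.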